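We put the labelled reaction on the board and read it slowly: `C/[CH:6]=[CH:8]/COC/[CH:7]=[CH:2]/[CH:4]=[CH:3]/F>>C[C@H:6]1[C@@H:8]2COC[C@H:7]2[CH:2]=[CH:4][C@H:3]1F`. On the left, C3 carries a fluorine atom and C6 carries a methyl group. C7 and C8 each carry a methylene group, and the two methylene groups are joined through one oxygen atom, so a tether of three atoms links C7 to C8. Between C7 and C3 stand C2 and C4, in a chain of four carbons with double bonds at C7-C2 and C4-C3. The remaining double bond is C8-C6, with the methyl group at one end and the tether at the other.

The step drawn here, read from left to right, is an intramolecular Diels-Alder reaction.

Two bonds form, C7-C8 and C3-C6. C2-C4 rises to a double bond, while C7-C2, C4-C3 and C8-C6 each drop to a single bond. The product as drawn has a six-membered ring of carbons fused to a five-membered ring that contains the oxygen atom. C6 keeps the methyl group and C3 keeps the fluorine atom, and these two carbons are now neighbours in the six-membered ring. The product has four stereocentres, at C3, C6, C7 and C8.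

For the path that we now walk, unless something else is named, barriers are counted from the minimum at the reactant end of the path and given in electronic energy, in the gas phase, at B3LYP-D3(BJ)/def2-SVP. The bond orders are of Wiberg's kind, in the IAO basis and the charges are IAO charges.

Take the two forming bonds, C7-C8 and C3-C6. 3% of the way along the stretch of the path in which the bonds change, the electronic energy at B3LYP-D3(BJ)/def2-SVP in the gas phase lies 10.5 kcal/mol above the minimum at the reactant end of the path; C7-C8 measures 2.58 Å (bond order 0.07), C3-C6 measures 2.77 Å (0.05).

Where does the transition state lie? The transition state comes at 44% of the stretch of the path in which the bonds change.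

How high is the barrier? The climb comes out as a barrier of 18.9 kcal/mol in electronic energy above the minimum at the reactant end of the path at B3LYP-D3(BJ)/def2-SVP in the gas phase. Beside it stands a barrier of 24.0 kcal/mol in electronic energy above the minimum at the reactant end of the path at ωB97M-V/def2-TZVP//B3LYP-D3(BJ)/def2-SVP in the gas phase.

How far have the bond changes come at the transition state? Judged by how far the bond changes have come at the transition state, 34% on average (under 40% early, over 60% late), the transition state is early; the per cent of the stretch says where it lies on the way, which is another measure. At the saddle point of this path the ring fusion is trans. The path has a single stage.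

We return to C7-C8 and C3-C6 at a second point of the path. 50% of the way along the stretch of the path in which the bonds change, the electronic energy at B3LYP-D3(BJ)/def2-SVP in the gas phase lies 18.2 kcal/mol above the minimum at the reactant end of the path; C7-C8 measures 2.09 Å (bond order 0.46), C3-C6 measures 2.27 Å (0.41). At 50% of that stretch the path is not yet at its end: the energy there lies 54.8 kcal/mol above the minimum at the product end of the path. For the whole step, the calculation gives a reaction energy of -36.6 kcal/mol in electronic energy between the minima at the two ends of the path at B3LYP-D3(BJ)/def2-SVP in the gas phase.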